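Which bonds form and which break? I take `C[C-:4](N)/[NH+:13]=[CH:6]/N.[CH4:5]>>C[CH:4](N)[NH:13][CH:6](N)[CH3:5]` as the first reaction. I read the left side before anything else. Two molecules stand there. One is methane, with C5 at its centre and H5 as one of its four hydrogens. The other is an open chain built on three atoms, C4, N13 and C6. I walk along it. C4 bears a methyl group, an amino group and a formal negative charge. N13 bears one hydrogen and a formal positive charge, and it is double-bonded to C6. C6 bears one hydrogen and an amino group. The molecule is neutral overall, with its two charges on neighbouring atoms.

Now the right side. One molecule stands there. I look for H5 and find it on C4. I look for C5 and find it on C6, where it has become a methyl group. That gives me three changes. C4-H5 forms. C6-C5 forms. C5-H5 breaks. Two bonds form and one breaks. Methane is split in two, and its two parts go to the two ends of the chain.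

I check each atom. C4 goes from three neighbours to four: its methyl group, its amino group, N13 and H5. C6 also goes from three neighbours to four: its hydrogen, its amino group, N13 and C5. C5 has four neighbours on both sides of the arrow, with C6 in the place of H5. N13 has three neighbours on both sides, and on the right all three are joined by single bonds. Both formal charges are gone. The product is a neutral open chain with two amino groups, two methyl groups and a secondary amine nitrogen at its centre. I see no ring in it.

Bonds to hydrogen next. The charged chain has nine: three on its methyl group, two on each amino group, one on N13 and one on C6. Methane has four. That makes thirteen on the left.

I turn to `C[CH:9]=[C:1]=O.[N-:8]=[N+:10]=[O:3]>>C[CH:9]1[N:8]=[N:10][O:3][C:1]1=O`, the second reaction. Again two molecules stand on the left. One is methylketene. C9 bears a methyl group and one hydrogen, and it is double-bonded to C1. C1 is double-bonded in turn to an unlabelled oxygen. The other is nitrous oxide, drawn as a chain of three atoms. N8 sits at one end with a formal negative charge. N10 sits in the middle with a formal positive charge. O3 sits at the other end.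

The right side is again one molecule, and this time it is a ring. I walk round it: C9, N8, N10, O3, C1, and back to C9. That is five atoms, so the product is a five-membered ring. Two bonds close it. C9-N8 forms. C1-O3 forms. Nothing breaks. Every pair of atoms joined on the left is still joined on the right. The drawn orders do change. C9-C1 drops to a single bond. O3-N10 drops to a single bond.

I check each atom here too. C9 goes from three neighbours to four, with N8 as the new one. C1 goes from two neighbours to three, with O3 as the new one. N8 and O3 each go from one neighbour to two. N10 keeps its two neighbours. C1 is now a carbonyl carbon inside the ring, with its unlabelled oxygen outside it. The ring as drawn has a double bond between its two nitrogen atoms. The formal charges on N8 and N10 are gone.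

Bonds to hydrogen again. Methylketene has four: three on its methyl group and one on C9. Nitrous oxide has none. All four sit on the same atoms on the right.

Where are the two alike? In each, two molecules go in and one comes out. In each, two bonds form. In each, a reactant is drawn with a pair of opposite formal charges, and the product is drawn with none. And where do they part? The first reaction ends in an open chain, the second in a five-membered ring. The first reaction breaks a bond, the second breaks none. The first reaction has amino groups on its chain; the second has a carbonyl group in its ring.

Setting the drawings next to each other, I note that in the first reaction a hydrogen is among the atoms whose bonds form or break, in the second reaction none is; both start from two molecules and end as one; the two are paired because their electronic barriers lie within 5.0 kcal/mol, their heavy atoms within three, they share no molecule and are not of one class.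

Each barrier is counted from the separated molecules; all stand at ωB97M-V/def2-TZVP on geometries from B3LYP-D3(BJ)/def2-SVP in the gas phase. Temperature 298.15 K; zero-point and thermal terms from a frequency calculation at B3LYP-D3(BJ)/def2-SVP.

From electronic energy to free energy, the first reaction's barrier in kcal/mol reads 31.1 (electronic energy), 30.1 (zero-point energy added), 29.3 (enthalpy), 38.9 (free energy, harmonic, 1 atm), 37.2 (free energy, low modes after Grimme, 1 M).

From electronic energy to free energy, the second reaction's barrier in kcal/mol reads 32.1 (electronic energy), 32.9 (zero-point energy added), 32.1 (enthalpy), 42.9 (free energy, harmonic, 1 atm), 41.5 (free energy, low modes after Grimme, 1 M).

Each drawing has two molecules on its left and one on its right. At 298.15 K a move of the standard state from 1 atm to 1 M takes 1.9 kcal/mol (RT ln 24.46) off both free-energy barriers: two molecules become one saddle point in each reaction. The low modes' treatment after Grimme moves the first reaction's barrier by about +0.2 and the second's by about +0.4 kcal/mol in the last step, apart from the standard state.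

In electronic energy the two barriers lie within 1.0 kcal/mol of each other; in free energy (low modes after Grimme, 1 M) the second reaction's is the higher by 4.3 kcal/mol. Step by step, the first reaction's barrier less the second's changes by -1.8 with zero-point energy, by 0.0 on the way to enthalpy, by -1.2 on the way to free energy and by -0.3 kcal/mol in the last step: together -3.3 kcal/mol, from -1.0 kcal/mol in electronic energy to -4.3 kcal/mol in free energy (low modes after Grimme, 1 M); a plus raises the first reaction's barrier against the second's. The largest of the four parts is that of zero-point energy; in 57 of every 100 pairs of this kind (a hydrogen at the changing bonds in one reaction alone; both from two molecules to one) drawn as this one is, computed alike, in which one step leads at all, the same step leads. With zero-point energy the first reaction's barrier changes by -1.0 and the second reaction's by +0.8 kcal/mol: the lower step, by 1.8 kcal/mol, is the first reaction's.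

The bond C5-H5 sits on methane, between its central carbon C5 and the hydrogen H5 that ends on C4. The first reaction has thirteen modes above 2,500 cm-1 in the two separate molecules and twelve at the saddle point; the second has four and four; in both the first count equals the number of bonds to hydrogen atoms; the first reaction has one such mode fewer at its saddle point and one bond to hydrogen that breaks, C5-H5; the second reaction has none fewer and none that breaks.

Stretches of bonds to hydrogen stand on one side of my ledger and everything else on the other, and of the two zero-point steps the modes above 2,500 cm-1 give -3.9 in the first reaction and +0.1 kcal/mol in the second, 4.0 kcal/mol apart, the lower in the first reaction; all other modes together give +2.9 in the first and +0.7 kcal/mol in the second.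

My pair has a methane that gives up a hydrogen in the first reaction and a five-membered ring that closes in the second, and as in 67 of 100 pairs of this kind, the reaction with a hydrogen among the atoms whose bonds form or break has the lower zero-point step; this share is counted over all pairs of the kind, and asks only which zero-point step is the lower.

In the first reaction one stretch of a bond to hydrogen, a mode above 2,500 cm-1, is there in the two separate molecules and not at the saddle point: that of the bond that breaks; its zero-point energy comes off the barrier; the modes above 2,500 cm-1 put 4.0 kcal/mol between the two zero-point steps, and all other modes together take back 2.2 kcal/mol of it.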